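`CC[c:4]1o[cH:9][cH:3][cH:1]1.C/[CH:8]=[CH:7]/C=O>>CC[C@@:4]12O[C@@H:9]([CH:3]=[CH:1]1)[C@@H:8](C)[C@@H:7]2C=O`

`Cl[c:4]1o[cH:9][cH:3][cH:1]1.C/[CH:8]=[CH:7]/C=O>>C[C@H:8]1[C@@H:9]2O[C@@:4](Cl)([CH:1]=[CH:3]2)[C@@H:7]1C=O`

The two reactions drawn here belong to one class: read from left to right, each is a Diels-Alder reaction.

What stays the same in both reactions is the dienophile and the skeleton of the diene. The dienophile is crotonaldehyde, an open-chain unsaturated aldehyde whose double bond C7-C8 carries a formyl group on C7 and a methyl group on C8. The diene in each case is a furan, a five-membered ring of the carbons C4, C1, C3 and C9 and one oxygen, which joins C4 to C9. In the ethyl member and in the chloro member alike, two bonds form, C4-C7 and C9-C8, and none breaks. C4-C1, C3-C9 and C7-C8 each drop to a single bond, and C1-C3 rises to a double bond. The one group that is changed sits on C4: an ethyl group in the ethyl member, a chlorine atom in the chloro member. C4 is one end of the new bond C4-C7, and the changed group therefore stands directly on an atom that gains a bond. Each product is a six-membered carbocycle of C4, C1, C3, C9, C8 and C7, bridged between C4 and C9 by the oxygen of the furan. It carries the double bond C1-C3, the formyl group on C7, the methyl group on C8, and the ethyl group or the chlorine atom on the bridgehead C4.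

No lower barrier is named where the two lie within 1.0 kcal/mol; electronic energy and the level B3LYP-D3(BJ)/def2-SVP hold for every barrier here; no structure is optimised anew in the solvent model: the geometries are the gas-phase ones; for either member a barrier is the height above the separated molecules. Each member's transition state is the exo one; the endo paths are not compared here. The ethyl member comes to a barrier of 15.5 kcal/mol in the gas phase, the chloro member to one of 17.5 kcal/mol; the gap is 2.0 kcal/mol, and the lower barrier is the ethyl member's. In a conductor-like polarizable continuum model of acetonitrile the calculation gives 14.5 kcal/mol for the ethyl member and 16.6 kcal/mol for the chloro member; between the two lies a gap of 2.1 kcal/mol, the ethyl member being the lower. With the change of medium the ethyl member's barrier moves by -1.0 kcal/mol and the chloro member's by -0.9 kcal/mol: the gap (the chloro member's barrier less the ethyl member's) goes from +2.0 kcal/mol to +2.1 kcal/mol and so moves by 0.1 kcal/mol. With 3,459 pairs of 3,704 reactions of this class counted, a barrier's move has a median size of 0.8 kcal/mol, a gap's move one of 0.4 kcal/mol, and eight of ten gaps move by no more than 1.0 kcal/mol; counted over the 2,014 pairs whose gap is called in the gas phase: the same order in the conductor-like model of acetonitrile in 1,714, the other order in 3, too close to call in 297; this pair is among those counted. As for a further pair of this class, the gap in the gas phase stands for the gap in the conductor-like model of acetonitrile, give or take 1.0 kcal/mol in eight cases of ten; against a gap's 0.4 kcal/mol, a barrier's own median move is 0.8 kcal/mol: twice as much or more; the 1.0 kcal/mol comes from the spread of the gaps' moves and holds nothing of the error of the continuum model. Worked on this pair: a move of 0.1 kcal/mol, within the 1.0 kcal/mol that eight of ten keep; the pair's order holds: the ethyl member has the lower barrier in the gas phase and in the conductor-like model of acetonitrile.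

How often such an estimate holds was counted on some computed cases of the class; for further cases it may hold less often.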